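`C[Si](C)(C)O[C:4]1=[CH:8][C@@H:9](C)[N:7]=[N:3][CH2:5]1`

Two bonds have to be broken in this step, C9-N7 and C5-N3, and the drawing asks for no new link between atoms that are not already joined. Here is the step as drawn: `C[Si](C)(C)O[C:4]1=[CH:8][C@@H:9](C)[N:7]=[N:3][CH2:5]1>>C[Si](C)(C)O[C:4](/[CH:8]=[CH:9]/C)=[CH2:5].[N:3]#[N:7]`. The starting material is a six-membered ring with two neighbouring nitrogens joined by a double bond. Walking round the ring from the nitrogens, N3 is tied to the methylene carbon C5, C5 to C4, C4 to C8 through the ring's carbon-carbon double bond, C8 to C9, and C9 back to N7. C4 carries the oxygen of the trimethylsilyl ether, and C9 carries the methyl group and is the one stereocentre. On the right stand dinitrogen and an open-chain diene that keeps the silyl ether on C4. To get there, C9-C8 rises to a double bond, C4-C5 rises to a double bond and C8-C4 drops to a single bond. N3-N7 goes from a double bond to a triple bond as drawn. As drawn, from left to right, this step is a retro-Diels-Alder loss of dinitrogen from a 3,6-dihydropyridazine to a diene.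

What a chemist wants from the calculation is plain: where the pass lies, how high the climb is, and how the two bonds share the work. For the numbers that come next, the level is B3LYP-D3(BJ)/def2-SVP in the gas phase, the energies are given in electronic energy and a barrier is counted from the minimum at the reactant end of the path, unless something else is named. As for the bonds, bond orders are Wiberg bond orders in the IAO basis.

Where on the way from ring to diene does the transition state lie? The transition state lies at 27% of the stretch of the path in which the bonds change. The bonds to watch are C9-N7 and C5-N3. The point at 26% of the stretch of the path in which the bonds change has an electronic energy at B3LYP-D3(BJ)/def2-SVP in the gas phase of 8.9 kcal/mol above the minimum at the reactant end of the path, with 1.79 Å for C9-N7 (bond order 0.61), 1.82 Å for C5-N3 (0.62).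

How high is the pass? The calculation finds a barrier that comes to 8.9 kcal/mol in electronic energy above the minimum at the reactant end of the path at B3LYP-D3(BJ)/def2-SVP in the gas phase. The second figure for that climb is a barrier that comes to 12.0 kcal/mol in electronic energy above the minimum at the reactant end of the path at ωB97M-V/def2-TZVP//B3LYP-D3(BJ)/def2-SVP in the gas phase.

How far have the two breaking bonds come at the transition state? Early or late is judged here by the bond orders: on average the two breaking bonds have come 37% of their way at the transition state (early under 40%, late over 60%), which makes it early; the place on the way, in per cent of the stretch, is a second measure.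

C9 and N7 are the atoms to look at again, with C5 and N3. The point at 77% of the stretch of the path in which the bonds change has an electronic energy at B3LYP-D3(BJ)/def2-SVP in the gas phase of 15.0 kcal/mol below the minimum at the reactant end of the path, with 2.29 Å for C9-N7 (bond order 0.10), 2.34 Å for C5-N3 (0.11). At 77% of that stretch the path is not yet at its end: the energy there lies 19.3 kcal/mol above the minimum at the product end of the path. The calculation gives a reaction energy of -34.3 kcal/mol in electronic energy between the minima at the two ends of the path at B3LYP-D3(BJ)/def2-SVP in the gas phase.

And do C9-N7 and C5-N3 go one after the other or as a pair? Along the path C5-N3 and C9-N7 change together.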